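Reading `C[C:7](C)=[C:3]=O.CO[C:2]#[C:5]C>>CO[C:2]1=[C:5](C)[C:7](C)(C)[C:3]1=O` from left to right, two bonds have to be made, C7-C5 and C3-C2, and two others each give up one bond order, C7-C3 and C2-C5. As drawn, from left to right, this step is a [2+2] cycloaddition of a ketene with an alkyne to a cyclobutenone.

The ketene is `C[C:7](C)=[C:3]=O`. It is a chain of three atoms joined by two double bonds: C7, then C3, then the oxygen. C7 carries two methyl groups and has no hydrogen. C3 carries the oxygen and no other substituent. The alkyne is `CO[C:2]#[C:5]C`, and its two ends differ. Its reacting carbons, C2 and C5, are joined by the triple bond, and each bears one group: C2 a methoxy group, attached through its oxygen, and C5 a methyl group. Neither alkyne carbon has a hydrogen. Nothing leaves in this step: every atom of both molecules ends up in the product.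

The labels pair the ends in one way. The carbon with two methyl groups, C7, joins the methyl-bearing C5, and the carbonyl carbon C3 joins the methoxy-bearing C2. C7-C3 drops to a single bond, and the triple bond C2-C5 drops to a double bond. The two new bonds close a four-membered ring in `CO[C:2]1=[C:5](C)[C:7](C)(C)[C:3]1=O`, made up of C2, C5, C7 and C3. This ring holds a ketone at C3, a carbon with two methyl groups at C7, and a double bond between the methoxy-bearing C2 and the methyl-bearing C5.

Both barriers are electronic energies in the gas phase, counted from the separated molecules, on geometries from B3LYP-D3(BJ)/def2-SVP. From B3LYP-D3(BJ)/def2-SVP to B3LYP-D3(BJ)/def2-TZVP this step's barrier goes from 14.6 kcal/mol to 17.3 kcal/mol: by +2.7 kcal/mol. Eight of ten of the 65 steps of its class computed alike show a move between +2.1 kcal/mol and +3.7 kcal/mol, with a median of +2.9 kcal/mol: this step lies inside that span. What to allow for on a next step of this class computed alike: 0.8 kcal/mol around the barrier at B3LYP-D3(BJ)/def2-SVP with the class's median added, as in eight of ten or more of these steps. For this step too the sum came within the allowance: 17.5 kcal/mol, 0.2 kcal/mol from its barrier at B3LYP-D3(BJ)/def2-TZVP; without the median added the miss is 2.7 kcal/mol; this step is itself among the 65 steps counted.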